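`Fc1ccc([C@H:6]2[CH:3]=[CH:5][S:2]2)cc1>>Fc1ccc(/[CH:6]=[CH:3]/[CH:5]=[S:2])cc1`

`F[C@@H:6]1[CH:3]=[CH:5][S:2]1>>F/[CH:6]=[CH:3]/[CH:5]=[S:2]`

Taken from left to right as drawn, the one reaction is a four-electron ring opening of a 2H-thiete and so is the other.

Both members have on the left-hand side the same four-membered ring, made of one sulfur atom and three carbon atoms. In that ring S2 is bonded to C5 and to C6, C5 is double-bonded to C3, and C3 is bonded to C6. Each C6 also carries one hydrogen and one further group. On the right-hand side both members are open chains that run from C6 through C3 and C5 to S2. The S2-C6 bond breaks, and the ring is gone with it. The S2-C5 bond rises to a double bond, and the C3-C6 bond rises to a double bond. The C5-C3 bond drops to a single bond. The one group that differs stands on C6. In the 4-fluorophenyl member it is the 4-fluorophenyl ring, bonded to C6 through a ring carbon, with its fluorine para to that carbon. In the fluoro member it is a fluorine atom bonded directly to C6. On both sides the group stands on an atom whose bonds change: on the left-hand side on the carbon bonded to S2, on the right-hand side on the carbon double-bonded to C3, at one end of the chain, with S2 at the other.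

The four numbers rest on the structures optimised at B3LYP-D3(BJ)/def2-SVP, on which the harmonic frequencies are computed at the same level; the reaction energies compared come from the single level B3LYP-D3(BJ)/def2-SVP, for the gas phase; two reaction energies within 1.0 kcal/mol of each other are too close to call; otherwise the more negative one is named as the lower; either member's reaction energy is a difference between the reactant and the product, each at its lowest located minimum: right-hand side less left-hand side; the zero-point-corrected energy of a molecule is its electronic energy together with what its harmonic vibrations hold at absolute zero.

For the reaction energy in electronic energy the calculation returns -14.7 kcal/mol for the 4-fluorophenyl member and -13.1 kcal/mol for the fluoro member; the 4-fluorophenyl member's reaction energy is the lower of the two, by 1.6 kcal/mol.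

In the zero-point-corrected energy, -14.6 kcal/mol is computed as the reaction energy of the 4-fluorophenyl member, -13.2 kcal/mol as that of the fluoro member: the 4-fluorophenyl member is lower in reaction energy by 1.4 kcal/mol.

The fluoro member's reaction energy less the 4-fluorophenyl member's equals the energy of an exchange on paper, in which the fluoro member's reaction runs forwards and the 4-fluorophenyl member's backwards.

On going from electronic energy to the zero-point-corrected energy the reaction energy of the 4-fluorophenyl member shifts by +0.1 kcal/mol, the one of the fluoro member by -0.1 kcal/mol; the difference between the two changes by 0.2 kcal/mol, from +1.6 kcal/mol to +1.4 kcal/mol.

The count for this class covers 35 pairs built from 31 reactions: a pair's difference changes by a median of 0.2 kcal/mol, against 0.1 kcal/mol for a reaction energy alone, both as sizes; in eight pairs out of ten the change is 0.3 kcal/mol or less; 26 pairs can be ranked in electronic energy, and in the zero-point-corrected energy the ranking is unchanged in 26, reversed in none and lost, as too close, in none; this pair was itself counted.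

If the pair is a new one of this class, take the difference as it stands in electronic energy and use that value in the zero-point-corrected energy: eight pairs out of ten stay within 0.3 kcal/mol; the ranking is kept in 26 of 26 ranked pairs; for a single reaction energy the median shift, 0.1 kcal/mol, is not above the 0.2 kcal/mol by which a difference changes; the 0.3 kcal/mol reflects how the differences scatter, not how accurate the harmonic treatment is.

For this pair the rule is off by 0.2 kcal/mol, a miss within the 0.3 kcal/mol that covers eight pairs in ten; the ranking is the same both times: the 4-fluorophenyl member lies lower in electronic energy and in the zero-point-corrected energy.

How often such an estimate holds was counted on some computed cases of the class; for further cases it may hold less often.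

The electronic reaction energies are better taken from ωB97M-V/def2-TZVP, which on the same geometries gives -7.1 kcal/mol for the 4-fluorophenyl member and -6.1 kcal/mol for the fluoro member.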